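`CCC(=O)[C:8]1=[C:3](Cl)[CH2:1][N:2]=[N:9][CH2:6]1>>CCC(=O)[C:8]([C:3](Cl)=[CH2:1])=[CH2:6].[N:2]#[N:9]`

`C[Si](C)(C)[C:8]1=[C:3](Cl)[CH2:1][N:2]=[N:9][CH2:6]1>>C[Si](C)(C)[C:8]([C:3](Cl)=[CH2:1])=[CH2:6].[N:2]#[N:9]`

The two reactions drawn here belong to one class: read from left to right, each is a retro-Diels-Alder loss of dinitrogen from a 3,6-dihydropyridazine to a diene.

One change between the two structures: the group on C8 is propanoyl in the propanoyl member and trimethylsilyl in the trimethylsilyl member, and everything else is drawn alike. Each reactant is a six-membered ring of four carbons and two nitrogens. Going round it: C8, C3, C1, N2, N9, C6, back to C8. C3 carries chlorine. The ring holds two double bonds, C3-C8 and N9-N2. Two bonds break, C1-N2 and C6-N9, and no bond forms between separate atoms. C3-C8 drops to a single bond, C1-C3 rises to a double bond, C8-C6 rises to a double bond and N9-N2 rises to a triple bond. The changed group sits on C8. Neither breaking bond touches that atom, but C8 is bonded directly to C6, one end of C6-N9, and it stands in both C3-C8 and C8-C6. In the propanoyl member the link to C8 runs through the carbonyl carbon, in the trimethylsilyl member through silicon. The products are dinitrogen, from N2 and N9, and an open-chain diene with C1 and C6 as its terminal carbons, chlorine on C3 and the changed group on C8.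

The two barriers have one kind of zero: the reactant at its lowest located minimum; all barriers here come from one level, B3LYP-D3(BJ)/def2-SVP, in the gas phase; at 1.0 kcal/mol or less a gap counts as too close to call; both kinds of energy are asked on one set of geometries, optimised at B3LYP-D3(BJ)/def2-SVP, with the harmonic frequencies from there; 298.15 K and 1 atm, ideal gas, are the conditions of the free energies.

In electronic energy one finds a barrier of 12.2 kcal/mol for the propanoyl member and of 10.8 kcal/mol for the trimethylsilyl member: the two lie 1.4 kcal/mol apart, and the trimethylsilyl member has the lower barrier.

The propanoyl member's barrier stands at 10.5 kcal/mol and the trimethylsilyl member's at 9.0 kcal/mol in free energy; between the two lies a gap of 1.5 kcal/mol, the trimethylsilyl member being the lower.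

Between electronic energy and free energy the two barriers move by -1.7 kcal/mol (the propanoyl member) and -1.8 kcal/mol (the trimethylsilyl member): the gap (the trimethylsilyl member's barrier less the propanoyl member's) goes from -1.4 kcal/mol to -1.5 kcal/mol and so moves by 0.1 kcal/mol.

Taking the counted pairs of the class together, 315 pairs of 253 reactions, a single barrier moves by a median of 1.8 kcal/mol, the gap of a pair by a median of 0.4 kcal/mol, signs left aside; eight of ten gaps keep within 0.7 kcal/mol; the order that is called in electronic energy, in 144 pairs, stands in free energy in 120, is turned round in none and is too close to call in 24; this pair is one of those counted.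

With a further pair of the class in view, the gap in free energy is estimated as the gap in electronic energy, plus or minus 0.7 kcal/mol in eight cases of ten; the barriers themselves move at least twice as far: 1.8 kcal/mol in the median against 0.4 kcal/mol; how true the harmonic treatment is lies outside these numbers.

Here the gap moves by 0.1 kcal/mol and so lies within the 0.7 kcal/mol that eight of ten keep; the order of the two holds, with the trimethylsilyl member the lower in electronic energy as in free energy.

How often such an estimate holds was counted on some computed cases of the class; for further cases it may hold less often.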